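Let us start with what the forecaster could see, and what not. On the board stood the two structures, the list of bonds that change, the method and the medium. No energy, no distance and no bond order of the calculation was in view.

We draw the reactant, `C[C:3]1=[C:8]([N:9]=[C:7]=O)[CH:6]=[CH:5]1`. It is a four-membered carbon ring drawn with two double bonds. C3 bears the methyl group. Its ring neighbour C8 bears the isocyanate group, attached through N9, with C7 as the carbon between nitrogen and oxygen. Next to it we draw the product, `C[C:3]1=[CH:5][CH:6]=[C:8]=[N:9][C:7]1=O`, a six-membered ring that contains N9 and the carbonyl carbon C7. Going from one drawing to the other, C3-C8 breaks and C7-C3 forms. C3 thus moves from one end of the chain C8, N9, C7 to the other end, and these four atoms are the ones that have to come round into a small ring while it happens.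

Now the reasoning from the structures alone. The forecaster reasoned that a carbon migrating across a three-atom bridge should have no easy geometry for leaving one end and arriving at the other, and that this should push the barrier up. Against that, it reasoned that the small ring with its two double bonds should be an unfavourable starting point, so that opening it should pay part of the cost back. The forecaster thought that C7, flanked by nitrogen and oxygen, would welcome a new bond from C3. It expected the methyl group to help C3 carry whatever character develops as it detaches from C8. Weighing the difficulty of the shift against these helps, the forecaster judged that the helps would take away a good part of the cost. As to geometry, the forecaster argued that the bridge should force the breaking and the making to go hand in hand, that both bonds would stand partly made at alike distances, and that the saddle point would therefore be central.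

We turn to the optimised saddle point and begin with its geometry. The reacting atoms C3, C8, N9 and C7 form a ring of four atoms there, and the structure has a single imaginary frequency of 607i cm-1. For the new bond the calculation finds C7-C3 at 2.16 Å at the transition state, on its way to C7-C3 at 1.47 Å at the product end of the path. On this distance, the blind forecast of 2.10 Å for C7-C3 at the transition state was 0.06 Å too short, which counts as a hit. The bond that opens starts with C3-C8 at 1.60 Å at the reactant end of the path, and at the saddle point we read C3-C8 at 2.08 Å at the transition state. The forecast of 2.05 Å for C3-C8 was 0.03 Å too short, which counts as a hit.

How far have the two bonds come electronically? A word on terms: by bond order is meant the Wiberg bond order in the IAO basis, by charge the IAO charge. The saddle point carries a C7-C3 bond order of 0.34 at the transition state and a C3-C8 bond order of 0.40. Put as progress, C7-C3 has covered 28% of the way to its product bond order, while C3-C8 has covered 62% of the way to its product bond order. By this measure the breaking runs ahead of the making, where the forecaster had expected the two to go hand in hand. In the mean, the two forming and breaking bonds have made 45% of their change in bond order on average. For the place of the saddle point on the path, the blind forecast that the transition state would be central holds: the saddle point is central.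

That leaves the energies, and we fix the convention: barriers are counted from the minimum at the reactant end of the path; unless something else is named they are given in electronic energy, in the gas phase, at B3LYP-D3(BJ)/def2-SVP. Across the whole step the computed path has a reaction energy of -25.5 kcal/mol in electronic energy between the minima at the two ends of the path at B3LYP-D3(BJ)/def2-SVP in the gas phase. With the two other functionals on the same geometries we get a barrier in electronic energy above the minimum at the reactant end of the path at M06-2X/def2-TZVP//B3LYP-D3(BJ)/def2-SVP in the gas phase that comes to 51.6 kcal/mol and a barrier in electronic energy above the minimum at the reactant end of the path at ωB97M-V/def2-TZVP//B3LYP-D3(BJ)/def2-SVP in the gas phase that comes to 51.1 kcal/mol. The climb itself comes out as a barrier in electronic energy above the minimum at the reactant end of the path at B3LYP-D3(BJ)/def2-SVP in the gas phase that comes to 54.1 kcal/mol. Set against this number, the blind forecast of 32.0 kcal/mol for the barrier in electronic energy above the minimum at the reactant end of the path at B3LYP-D3(BJ)/def2-SVP in the gas phase was 22.1 kcal/mol too low.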